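How high is the barrier of this step, and which number should I quote when someone asks for it?

Let us start with the drawing itself, before any energy: `CC/[C:3](=[N:7]\C1OCCO1)[N:6](C)[C:2](C)=O>>CC/[C:3]([N:7](C1OCCO1)[C:2](C)=O)=[N:6]\C`. On the left, C3 carries an ethyl group and stands between two nitrogens. N6 is singly bonded to C3 and bears a methyl group and an acetyl group, whose carbonyl carbon is C2. N7 is doubly bonded to C3 and bears a ring substituent. That ring is five-membered and holds two oxygens, and it is attached through the carbon between them.

As drawn, from left to right, this step is a 1,3-shift of an acyl group between the two nitrogens of an amidine.

On the right, the acetyl group stands on N7, while the methyl group stays on N6 and the ethyl group stays on C3. C2-N7 forms and C2-N6 breaks. N6-C3 rises to a double bond, and C3-N7 drops to a single bond.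

Now your question opens into several smaller ones. How high does the saddle point of this shift stand? From which minimum do we count? How far does the number move when the level of theory changes, and when the medium changes? And where does the step end?

We need a convention for the count: here the level is ωB97M-V/def2-TZVP//B3LYP-D3(BJ)/def2-SVP in the gas phase, energies are told in electronic energy and a barrier is measured from the reactant at its lowest located minimum, save where something else is named. On that count, the step has a barrier of 28.8 kcal/mol in electronic energy above the reactant at its lowest located minimum at ωB97M-V/def2-TZVP//B3LYP-D3(BJ)/def2-SVP in the gas phase.

The path also has a minimum of its own at its reactant end, and that is a second starting point. The same saddle point carries a barrier of 27.7 kcal/mol in electronic energy above the minimum at the reactant end of the path at ωB97M-V/def2-TZVP//B3LYP-D3(BJ)/def2-SVP in the gas phase.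

Next, let us keep the structures and vary the level. With the saddle point and the minima on both sides kept as optimised at B3LYP-D3(BJ)/def2-SVP, the barrier in electronic energy above the reactant at its lowest located minimum in the gas phase comes to 26.9 kcal/mol at B3LYP-D3(BJ)/def2-SVP, 27.6 kcal/mol at B3LYP-D3(BJ)/6-31G(d), 30.6 kcal/mol at M06-2X/def2-TZVP, 27.5 kcal/mol at ωB97X-D/def2-TZVP and 28.8 kcal/mol at ωB97M-V/def2-TZVP.

Now take the level of the geometries as the reference for each change. To begin, in electronic energy in the gas phase, the change from B3LYP-D3(BJ)/def2-SVP to B3LYP-D3(BJ)/6-31G(d)//B3LYP-D3(BJ)/def2-SVP moves the barrier, counted from the reactant at its lowest located minimum, by 0.7 kcal/mol: the two values count as about the same. Next, in electronic energy in the gas phase, the change from B3LYP-D3(BJ)/def2-SVP to M06-2X/def2-TZVP//B3LYP-D3(BJ)/def2-SVP raises the barrier, counted from the reactant at its lowest located minimum, by 3.7 kcal/mol. And for the remaining comparison, in electronic energy in the gas phase, the change from B3LYP-D3(BJ)/def2-SVP to ωB97X-D/def2-TZVP//B3LYP-D3(BJ)/def2-SVP moves the barrier, counted from the reactant at its lowest located minimum, by 0.6 kcal/mol: the two values count as about the same.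

Last comes the medium, tried in four continuum settings. For the first solvent, the barrier, counted from the reactant at its lowest located minimum, falls by 1.2 kcal/mol on the way from the gas phase into a conductor-like polarizable continuum model of acetonitrile, at B3LYP-D3(BJ)/def2-SVP, in electronic energy. With the other model of that solvent, the barrier, counted from the reactant at its lowest located minimum, moves by 0.7 kcal/mol on the way from the gas phase into the SMD (solvation model based on density) continuum model of acetonitrile, at B3LYP-D3(BJ)/def2-SVP, in electronic energy: the two values count as about the same. Turning to the second solvent, the barrier, counted from the reactant at its lowest located minimum, moves by 0.6 kcal/mol on the way from the gas phase into a conductor-like polarizable continuum model of toluene, at B3LYP-D3(BJ)/def2-SVP, in electronic energy: the two values count as about the same. With its other model, the barrier, counted from the reactant at its lowest located minimum, moves by 0.4 kcal/mol on the way from the gas phase into the SMD (solvation model based on density) continuum model of toluene, at B3LYP-D3(BJ)/def2-SVP, in electronic energy: the two values count as about the same.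

So where does the step lead? The path ends with a reaction energy that comes to 4.0 kcal/mol in electronic energy between the minima at the two ends of the path at B3LYP-D3(BJ)/def2-SVP in the gas phase. The same path shows a reaction energy that comes to 4.1 kcal/mol in electronic energy between the minima at the two ends of the path at ωB97M-V/def2-TZVP//B3LYP-D3(BJ)/def2-SVP in the gas phase.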